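On the ketene side, `O=[C:7]=[CH2:2]`, C7 carries the oxygen through a double bond, and C2 is a methylene end with two hydrogens. On the alkyne side, `c1csc([C:1]#[CH:4])c1`, C1 carries a thiophene ring, joined through the ring carbon next to sulfur, and C4 is the terminal carbon with one hydrogen. The product is `O=[C:7]1[CH2:2][CH:4]=[C:1]1c1cccs1`.

As drawn, from left to right, this step is a [2+2] cycloaddition of a ketene with an alkyne to a cyclobutenone.

Two bonds form. C2-C4 is a new bond from the methylene end of the ketene to the terminal carbon of the alkyne. C7-C1 is a new bond from the carbonyl carbon to the alkyne carbon that bears the thiophene ring. C2-C7, double in the ketene, drops to a single bond. C1-C4, triple in the alkyne, drops to a double bond. The new ring has four members, in the order C7, C2, C4, C1. In the product, the carbonyl carbon C7 has the methylene carbon C2 on one side and C1 on the other. C1 carries the thiophene ring and C4 carries one hydrogen.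

By reaction energy is meant the difference between the separate, relaxed molecules of the two sides; both levels are run on one set of geometries, from B3LYP-D3(BJ)/def2-SVP; the energies are electronic, in the gas phase. For this step the calculation gives a reaction energy of -43.5 kcal/mol at B3LYP-D3(BJ)/def2-SVP and of -36.0 kcal/mol at B3LYP-D3(BJ)/def2-TZVP, a shift of +7.5 kcal/mol. Over 76 counted steps of this class, the same change of level shifts the reaction energy by +7.1 kcal/mol in the median, by +5.9 kcal/mol to +8.0 kcal/mol in eight of ten; among those counted, this step lies inside that span. Given a further step of the class, the reaction energy at B3LYP-D3(BJ)/def2-TZVP is estimated as the one at B3LYP-D3(BJ)/def2-SVP plus 7.1 kcal/mol, with a margin of 1.2 kcal/mol, as far as that span reaches from the median; what the margin covers is the shift's spread among the counted steps, not the error of either level. This step by the rule: -43.5 kcal/mol plus 7.1 kcal/mol comes to -36.4 kcal/mol, where B3LYP-D3(BJ)/def2-TZVP gives -36.0 kcal/mol; 0.4 kcal/mol apart, inside the margin.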